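Student: How high is the barrier when `C[C@H]1CNC(=O)O1` gives up methane, and what does the transition state look like?

Let me answer by way of a forecaster who saw only the drawings. The forecaster pictured six atoms closing into a cycle and exchanging bonds around it in one act. It reasoned that the step should look like a group transfer in which a methyl group is what gets handed over. The forecaster judged methyl to be a poor group for this, since the bond that ties it to the ring was thought to be strong and directional. It reasoned that a methyl carbon could bind to two partners at once only in a bent and costly arrangement. The forecaster argued that the bond from nitrogen to hydrogen should be hard to give up as well. It thought that the stabilisation of the carbamate would be spent while the ring oxygen parts from the carbonyl carbon, and that the new multiple bonds would pay nothing back at that stage. From all this the forecaster concluded that the barrier should be very high. On geometry, the forecaster expected the ring carbon-oxygen bond to be clearly stretched though not gone, since the carbamate would want to keep it partly intact. It expected the new bond from carbon to hydrogen to be roughly at the middle of its making. The forecaster pictured all six centres reorganising evenly, and it concluded that the transition state would be central.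

Now read the structures for yourself. The labelled reaction is `O=[C:5]1[O:1][C@@H:9]([CH3:7])C[NH:6]1>>[CH4:7].O=[C:5]=[N:6]C[CH:9]=[O:1]`. In the reactant, H6 sits on N6, the methyl carbon C7 sits on C9, and O1 bridges C9 and C5 within the five-membered ring. Between reactant and products C7-H6 forms, N6-H6 breaks, C5-O1 breaks and C7-C9 breaks. N6-C5 rises to a double bond and C9-O1 rises to a double bond. The products are methane, `[CH4:7]`, and `O=[C:5]=[N:6]C[CH:9]=[O:1]`, which carries an isocyanate group and an aldehyde group. The reacting atoms H6, N6, C5, O1, C9 and C7 make a ring of six at the saddle point.

The data set of Grambow, Pattanaik and Green reports no path followed down from this saddle point; it checked that the motion of the imaginary mode fits the bonds that change. The saddle point and the energies at ωB97X-D3/def2-TZVP are the set's: electronic energies in the gas phase, each side as the set optimised it, the molecules of a side together as one complex. Ours, at B3LYP-D3(BJ)/def2-SVP on the set's geometries, are the bond orders (Wiberg, IAO basis), the IAO charges and any energy named at that level.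

With that said, look at the lengths. In the reactant the calculation gives N6-H6 measuring 1.00 Å in the reactant, C5-O1 measuring 1.36 Å and C7-C9 measuring 1.51 Å. At the saddle point it gives C7-H6 at 1.29 Å and N6-H6 at 1.48 Å and C5-O1 at 1.54 Å and C7-C9 at 2.03 Å at the transition state. The mode that carries the change shows a single imaginary frequency of 1380i cm-1.

Lengths alone do not tell you what share of each bond is left, so turn to the bond orders. On the hydrogen's two bonds: C7-H6 has made 52% of its change in bond order at the transition state, and N6-H6 has made 65% of its change in bond order. On the two bonds to the ring atoms: C7-C9 has made 55% of its change in bond order, and C5-O1 has made 31% of its change in bond order. Comparing the carbon-oxygen bond with its neighbours in the cycle: at the transition state, C7-C9 is further along than C5-O1, and at the transition state, N6-H6 is further along than C5-O1. The reorganisation is thus less even than the forecaster pictured. The two bonds that gain double-bond character show an N6-C5 bond order of 1.28 at the transition state and a C9-O1 bond order of 1.27. For the methyl carbon the calculation gives a charge of -0.40 e on C7 in the reactant and then a charge of -0.56 e on C7 at the transition state. As an overall figure, on average the four forming and breaking bonds stand at 51% of their change in bond order.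

Then the energies you asked about. The calculation gives a barrier above the reactant that comes to 102.1 kcal/mol. For the balance between the two sides it gives a reaction energy that comes to 27.7 kcal/mol. For the way back it gives a reverse barrier above the products' complex that comes to 74.5 kcal/mol.

That leaves the comparison, item by item. On the height: the blind forecast of 80.0 kcal/mol for the barrier was 22.1 kcal/mol too low. On the new bond to hydrogen: the blind forecast of 1.45 Å for C7-H6 at the transition state was 0.16 Å too long. On the ring carbon-oxygen bond: the forecast of 1.85 Å for C5-O1 was 0.31 Å too long. On the position of the saddle point: the blind forecast that the transition state would be central holds: this is a central transition state.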